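A student asks: which bonds change when these two molecules react, and in what order?

Let us begin with what is drawn, and go slowly: `C[C:2]#[N+:1][CH2-:6].C[C:5]#[C:9]C(F)(F)F>>C[C:2]1=[N:1][CH2:6][C:5](C)=[C:9]1C(F)(F)F`. On the left, `[CH2-:6][N+:1]#[C:2]C` has a methyl group on C2, and C2 is joined to N1, which bears the formal positive charge. N1 is joined in turn to C6, a methylene end that bears the formal negative charge. In `C[C:5]#[C:9]C(F)(F)F`, C5 carries a methyl group, C9 carries the trifluoromethyl group, and a triple bond links the two. As drawn, from left to right, this step is a 1,3-dipolar cycloaddition of a nitrile ylide to an alkyne.

Now look at the right side of the arrow. The molecule drawn there holds a ring of five atoms. Two bonds form. C6-C5 forms between the methylene end and the alkyne carbon with the methyl group. C2-C9 forms between the ylide carbon with the methyl group and the alkyne carbon with the trifluoromethyl group. C9-C5 and N1-C2, both triple bonds on the left, are drawn as double bonds in the ring. You can check each of these by reading the labels on the structures. Keep C2, C5, C6 and C9 in view as we go.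

We need two conventions for the walk along the path. First, the level is B3LYP-D3(BJ)/def2-SVP in the gas phase, the energies are given in electronic energy and a barrier is counted from the complex of the two partners, unless something else is named. Second, bond orders are Wiberg bond orders in the IAO basis.

Where does the transition state lie? The transition state comes at 30% of the stretch of the path in which the bonds change. Stay at that place and read off C2-C9 and C6-C5: at 30% of the stretch of the path in which the bonds change, the electronic energy at B3LYP-D3(BJ)/def2-SVP in the gas phase is 6.4 kcal/mol above the complex of the two partners, with C2-C9 at 2.43 Å (bond order 0.17), C6-C5 at 2.64 Å (0.17). The calculation puts the climb at a barrier of 6.4 kcal/mol above the complex of the two partners, in electronic energy at B3LYP-D3(BJ)/def2-SVP in the gas phase. Beside that stands a barrier of 7.9 kcal/mol above the complex of the two partners, in electronic energy at ωB97M-V/def2-TZVP//B3LYP-D3(BJ)/def2-SVP in the gas phase.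

How far have the bond changes come at this saddle point? Judged by how far the bond changes have come at the transition state, 16% on average (under 40% early, over 60% late), the transition state is early; the per cent of the stretch says where it lies on the way, which is another measure. Which of the two new bonds has come further there? At the transition state, C6-C5 and C2-C9 are about equally far along.

And along the whole stretch, do C2-C9 and C6-C5 change together, or one after the other? Along the path C6-C5 and C2-C9 change together. For each bond on its own, how far along the stretch has it made half of its change? C6-C5 has made half of its change by 56% of the stretch of the path in which the bonds change, and C2-C9 has made half of its change by 59% of that stretch. The path has a single stage.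

Now return to C2-C9 and C6-C5 once more: at 99% of the stretch of the path in which the bonds change, the electronic energy at B3LYP-D3(BJ)/def2-SVP in the gas phase is 68.9 kcal/mol below the complex of the two partners, with C2-C9 at 1.63 Å (bond order 0.97), C6-C5 at 1.58 Å (0.97). The point at 99% of that stretch is not the path's end: its energy stands 21.9 kcal/mol above the minimum at the product end of the path. The step has a -90.8 kcal/mol reaction energy between the minima at the two ends of the path, in electronic energy at B3LYP-D3(BJ)/def2-SVP in the gas phase.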